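State, for the step drawn here, where the transition state lies, how high the barrier is and what the reaction energy comes to.

At the reactant end of the path every bond stands as drawn on the left of this reaction: `C/[C:4]([CH3:2])=[C:7](\C)[CH-:1][N+:5]#[C:10]c1cccc(C#N)c1>>C[C:4](=[CH2:2])/[C:7](C)=[CH:1]\[N:5]=[CH:10]\c1cccc(C#N)c1`. The step drawn here, read from left to right, is a [1,6] shift of hydrogen from a methyl group, cis to the dipole on the far carbon of the vinyl group, to the nitrile carbon of a C-vinyl nitrile ylide, giving a 2-azatriene.

On the left, C1 bears the formal negative charge and N5 the formal positive one. N5 is triply bonded to C10, the nitrile carbon, which carries the cyanophenyl ring. C1 is attached to C7, which carries a methyl group and is doubly bonded to C4. C4 in turn carries two methyl groups, and one of them, with carbon C2, holds the migrating atom H2. The atoms C2, C4, C7, C1, N5 and C10 thus make a chain of six, and H2 has to pass from one end of that chain to the other.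

One bond breaks, H2-C2, and one forms, H2-C10. On the right of the reaction the formal charges are gone. C2 is now a methylene end: C2-C4 rises to a double bond, C4-C7 drops to a single bond, and C7-C1 rises to a double bond. N5 and C10 are doubly bonded, and C10 holds the former H2. The cyanophenyl ring and the remaining two methyl groups appear alike on both sides.

Here the level is B3LYP-D3(BJ)/def2-SVP in the gas phase, energies are told in electronic energy and a barrier is measured from the minimum at the reactant end of the path, save where something else is named. By bond order is meant the Wiberg bond order in the IAO basis, by charge the IAO charge.

Look at H2 between C2 and C10. 50% of the way along the stretch of the path in which the bonds change, the electronic energy at B3LYP-D3(BJ)/def2-SVP in the gas phase lies 8.3 kcal/mol above the minimum at the reactant end of the path; H2-C10 measures 1.60 Å (bond order 0.23), H2-C2 measures 1.18 Å (0.71).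

Where does the transition state lie? The transition state is reached at 57% of the stretch of the path in which the bonds change.

How far have the bond changes come there? Judged by how far the bond changes have come at the transition state, 39% on average (under 40% early, over 60% late), the transition state is early; the per cent of the stretch says where it lies on the way, which is another measure.

How high is the barrier? The calculation finds a barrier that comes to 8.9 kcal/mol in electronic energy above the minimum at the reactant end of the path at B3LYP-D3(BJ)/def2-SVP in the gas phase. Beside it stands a barrier that comes to 13.2 kcal/mol in electronic energy above the minimum at the reactant end of the path at ωB97M-V/def2-TZVP//B3LYP-D3(BJ)/def2-SVP in the gas phase.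

Now the same three atoms again: H2, C2 and C10. 97% of the way along the stretch of the path in which the bonds change, the electronic energy at B3LYP-D3(BJ)/def2-SVP in the gas phase lies 8.3 kcal/mol below the minimum at the reactant end of the path; H2-C10 measures 1.10 Å (bond order 0.87), H2-C2 measures 1.98 Å (0.05).

The path goes on beyond the point at 97% of that stretch: the energy there is still 14.0 kcal/mol above the minimum at the product end of the path. The step comes with a -22.3 kcal/mol reaction energy in electronic energy between the minima at the two ends of the path at B3LYP-D3(BJ)/def2-SVP in the gas phase.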